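In `c1ccc([N+:7]([CH-:6][CH:9]=[CH2:4])=[CH2:2])cc1>>c1ccc([N:7]2[CH:6]=[CH:9][CH2:4][CH2:2]2)cc1` the bond to make is C2-C4, between the two methylene ends of the molecule, and no bond has to break outright: N7-C2 and C9-C4 each drop to a single bond, and C6-C9 rises to a double bond. For a synthetic chemist the starting material is a plain open chain, neutral overall, with a positive charge drawn on N7 and a negative charge drawn on C6. N7 carries a phenyl group and two carbons. One of these is C2, a methylene end held to N7 by a double bond. The other is C6, which bears one hydrogen and the vinyl group made up of C9 and C4. C9 carries one hydrogen and C4 two, and the phenyl group is the one substituent on the chain that is anything bigger than hydrogen. The product is a five-membered ring with one nitrogen and one carbon-carbon double bond. N7 now bears no charge and has three single bonds, and C2 and C4 are neighbouring methylene carbons of the ring.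

Of this reaction's class 35 reactions are computed by us and summarised on a card (the numbers of one class's reactions, counted together); each is, as drawn, a 1,5-electrocyclisation of a C-vinyl azomethine ylide; all of them start from an azomethine ylide with a CH2 end, a vinyl group as the only group on its other carbon and a carbon group other than methyl on nitrogen. Electronic energies throughout, at ωB97M-V/def2-TZVP//B3LYP-D3(BJ)/def2-SVP in the gas phase; barriers are measured from the minimum at the reactant end of the path. Eight of ten barriers of the card lie between 7.6 kcal/mol and 9.4 kcal/mol; the median is 8.1 kcal/mol. As an estimate for a member left out, the median of the others has a mean absolute error of 0.8 kcal/mol; for 89% of the members it lies within two kcal/mol. The other members' median gives this reaction 8.1 kcal/mol. Computed for this reaction itself, the barrier is 8.3 kcal/mol. The range of eight in ten of the card's barriers has this one inside it. At 0.2 kcal/mol too low, the estimate's miss is smaller than the card's mean error of 0.8 kcal/mol. At the saddle point, C2-C4 measures 2.46 Å to 2.52 Å in eight of ten of the card's reactions, 2.49 Å by the card's estimate and 2.48 Å in the calculation.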